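Before the paths can be told apart, it has to be clear what they share. Both start from `CC(C)[CH2:9][C:11]1([N+:4](=[O:2])[O-:6])CC[CH2:8]1`, a four-membered carbon ring with an isobutyl chain and a nitro group on one ring carbon. Call that ring carbon C11 and the nitrogen on it N4. On both paths C11-N4 breaks. On both paths the nitro oxygen O6 takes up a hydrogen, and the molecule that leaves is `O=NO`. Both paths also make a new double bond at C11.

The fork lies in the hydrogen. Path 1 runs as `CC(C)[CH2:9][C:11]1([N+:4](=[O:2])[O-:6])CCC1>>CC(C)[CH:9]=[C:11]1CCC1.[N:4](=[O:2])[OH:6]`. Here H9 leaves C9 of the chain: H9-C9 breaks, H9-O6 forms and C9-C11 rises to a double bond. The alkene `CC(C)C=C1CCC1` has that bond outside the ring. Path 2 runs as `CC(C)C[C:11]1([N+:4](=[O:2])[O-:6])CC[CH2:8]1>>CC(C)C[C:11]1=[CH:8]CC1.[N:4](=[O:2])[OH:6]`. Here H8 leaves the ring carbon C8: H8-C8 breaks, H8-O6 forms and C8-C11 rises to a double bond. The alkene `CC(C)CC1=CCC1` has that bond inside the ring.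

The drawings stop at the two ends of each path, and a careful reader asks for what lies between. How far has the hydrogen transfer come at each transition state? How high is each barrier? Which path comes out ahead, and by how much? What, if anything, sets the two transition states apart?

Progress needs a measure, and here the bond orders are of Wiberg's kind, in the IAO basis, at B3LYP-D3(BJ)/def2-SVP. Take path 1 and its hydrogen in transit: H9-O6 stands at 48% of its change in bond order at the transition state of path 1, and H9-C9 stands at 54% of its change in bond order. The same question goes to path 2, with its own hydrogen: H8-O6 stands at 52% of its change in bond order at the transition state of path 2, and H8-C8 stands at 57% of its change in bond order.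

These shares describe each saddle point and give it no height. For heights an energy has to be named, and what follows is electronic energy at ωB97M-V/def2-TZVP on geometries from B3LYP-D3(BJ)/def2-SVP in the gas phase, with each barrier counted from the reactant at its lowest located minimum, wherever nothing else is named. Setting the two saddle points against each other, the calculation finds that from path 1 to path 2 the barrier in electronic energy above the reactant at its lowest located minimum at ωB97M-V/def2-TZVP//B3LYP-D3(BJ)/def2-SVP in the gas phase goes up by 2.3 kcal/mol, from 47.4 kcal/mol to 49.7 kcal/mol. With both heights standing, path 1 is favoured over path 2, of the paths computed.

A gap in energy invites a search for a gap in structure, and the first place to look is the overall progress at the two saddle points. Do the paths part company there? The two paths are about the same in the mean share of their change in bond order that the three forming and breaking bonds have made, the share of its change in bond order that C11-N4 has made and the synchronicity, all at the transition state. Where, then, does each saddle point stand along its own path? In the computed structures, the transition state is late in both paths.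

Path 1 still needs a closer look, as the carbon-nitrogen bond has been left open there. Does it stand apart from the two bonds of the hydrogen transfer? At the transition state of path 1, C11-N4 is further along than H9-O6, and at the transition state of path 1, C11-N4 is further along than H9-C9.

A barrier is one quantity and the energy between the two sides of a reaction is another, and the sceptic wants to see both. How do the two alkenes, each with its partner, compare? The reaction energy in electronic energy between the separate, relaxed molecules of the two sides at ωB97M-V/def2-TZVP//B3LYP-D3(BJ)/def2-SVP in the gas phase on path 2, 25.8 kcal/mol, is higher than that on path 1, 24.3 kcal/mol.

One check remains: what do the two barriers look like from the method that supplied the geometries? The barrier in electronic energy above the reactant at its lowest located minimum at B3LYP-D3(BJ)/def2-SVP in the gas phase on path 2, 47.1 kcal/mol, is higher than that on path 1, 44.3 kcal/mol.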